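How high is the barrier when this isocyanide meets this tetrazine, and which of the many numbers I keep seeing is the barrier?

Start with the drawing: `c1cc([N+:2]#[C-:8])co1.C[c:9]1[n:3][n:4][c:6](C)[n:7][n:10]1>>C[C@:9]12/[C:8](=[N:2]\c3ccoc3)[C@:6](C)([N:4]=[N:3]1)[N:7]=[N:10]2`. C9 and C6 stand opposite each other in the tetrazine ring, and each carries a methyl group. C8 is the terminal carbon of the isocyanide, and its neighbour N2 carries the furan ring. Two bonds form, C8-C9 and C8-C6, so C8 ends up bridging C9 and C6. N10-N7 and N4-N3 rise to double bonds, and C8-N2 is drawn double in the product.

As drawn, from left to right, this step is a [4+1] cycloaddition of an isocyanide to a 1,2,4,5-tetrazine.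

What might one foresee from these structures alone? The forecaster reasoned that the methyl groups would make the tetrazine a poorer acceptor. The forecaster judged the isocyanide an ordinary one. It expected a barrier above that of an activated tetrazine, though still within reach. The forecaster argued that the two new carbon-carbon bonds should outweigh what the two partners give up. It expected the bicyclic cage to cost energy, and it expected the adduct to lie below the separated molecules all the same.

Now for numbers, with one convention first. Unless something else is named, an energy here is an electronic energy at ωB97M-V/def2-TZVP on geometries from B3LYP-D3(BJ)/def2-SVP in the gas phase, and a barrier is counted from the separated molecules. The calculation arrives at a barrier of 18.0 kcal/mol in electronic energy above the separated molecules at ωB97M-V/def2-TZVP//B3LYP-D3(BJ)/def2-SVP in the gas phase. The blind forecast of 18.0 kcal/mol for the barrier in electronic energy above the separated molecules at ωB97M-V/def2-TZVP//B3LYP-D3(BJ)/def2-SVP in the gas phase is exactly the calculated value and counts as a hit.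

That is one saddle point, and it can be quoted in several ways. Take the first step away from the bare electronic energy, which brings us to a barrier of 18.9 kcal/mol in electronic energy with zero-point energy above the separated molecules at ωB97M-V/def2-TZVP//B3LYP-D3(BJ)/def2-SVP in the gas phase. The enthalpy of activation is the enthalpy difference between the transition state and the reactants, with vibrational and thermal energy counted in and entropy left out. Here we have a barrier of 18.4 kcal/mol in enthalpy above the separated molecules at ωB97M-V/def2-TZVP//B3LYP-D3(BJ)/def2-SVP in the gas phase. Free energy comes next, and the harmonic treatment yields a barrier of 30.9 kcal/mol in free energy (harmonic, 1 atm) above the separated molecules at ωB97M-V/def2-TZVP//B3LYP-D3(BJ)/def2-SVP in the gas phase. Changing the standard state yields a barrier of 29.0 kcal/mol in free energy (harmonic, 1 M) above the separated molecules at ωB97M-V/def2-TZVP//B3LYP-D3(BJ)/def2-SVP in the gas phase. Treating the low modes differently yields a barrier of 32.0 kcal/mol in free energy (low modes after Grimme, 1 atm) above the separated molecules at ωB97M-V/def2-TZVP//B3LYP-D3(BJ)/def2-SVP in the gas phase. With both changes made, you arrive at a barrier of 30.1 kcal/mol in free energy (low modes after Grimme, 1 M) above the separated molecules at ωB97M-V/def2-TZVP//B3LYP-D3(BJ)/def2-SVP in the gas phase.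

Now keep the geometries and change the method. The barrier in electronic energy above the separated molecules in the gas phase, always with the saddle point and the minima on both sides as optimised at B3LYP-D3(BJ)/def2-SVP, comes to 14.0 kcal/mol at B3LYP-D3(BJ)/def2-SVP, 18.2 kcal/mol at M06-2X/def2-TZVP, 8.7 kcal/mol at PBE0-D3(BJ)/def2-SVP, 16.2 kcal/mol at ωB97X-D/def2-SVP and 18.0 kcal/mol at ωB97M-V/def2-TZVP. Taking these one at a time, set against B3LYP-D3(BJ)/def2-SVP, M06-2X/def2-TZVP//B3LYP-D3(BJ)/def2-SVP raises the barrier, counted from the separated molecules, by 4.2 kcal/mol, both in electronic energy in the gas phase. In the same comparison, set against B3LYP-D3(BJ)/def2-SVP, ωB97X-D/def2-SVP//B3LYP-D3(BJ)/def2-SVP raises the barrier, counted from the separated molecules, by 2.2 kcal/mol, both in electronic energy in the gas phase. Finally, set against B3LYP-D3(BJ)/def2-SVP, PBE0-D3(BJ)/def2-SVP//B3LYP-D3(BJ)/def2-SVP lowers the barrier, counted from the separated molecules, by 5.3 kcal/mol, both in electronic energy in the gas phase.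

Where does the step lead? The path has a 1.3 kcal/mol reaction energy in electronic energy between the minima at the two ends of the path at B3LYP-D3(BJ)/def2-SVP in the gas phase. It also has a -1.1 kcal/mol reaction energy in electronic energy between the minima at the two ends of the path at ωB97M-V/def2-TZVP//B3LYP-D3(BJ)/def2-SVP in the gas phase. The step shows a -7.1 kcal/mol reaction energy in electronic energy between the separate, relaxed molecules of the two sides at ωB97M-V/def2-TZVP//B3LYP-D3(BJ)/def2-SVP in the gas phase. The blind forecast of -25.0 kcal/mol for the reaction energy in electronic energy between the separate, relaxed molecules of the two sides at ωB97M-V/def2-TZVP//B3LYP-D3(BJ)/def2-SVP in the gas phase lies 17.9 kcal/mol under the calculated value.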